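The phenyl member: `C[N+:1](C)([O-:5])[CH2:6][C:2]#[C:7]c1ccccc1>>C[N:1](C)[O:5][C:7](c1ccccc1)=[C:2]=[CH2:6]`. The 2-furyl member: `C[N+:1](C)([O-:5])[CH2:6][C:2]#[C:7]c1ccco1>>C[N:1](C)[O:5][C:7](c1ccco1)=[C:2]=[CH2:6]`. As drawn, from left to right, either reaction is a [2,3] shift of propargylamine N-oxides to O-allenyl hydroxylamines.

What stays the same in both reactions is the reacting chain. N1 carries two methyl groups, the oxygen O5 and the methylene carbon C6; the drawing places a formal positive charge on N1 and a formal negative charge on O5. C6 is joined to the alkyne carbon C2, and C2 is triple-bonded to C7. In both the phenyl member and the 2-furyl member, the C7-O5 bond forms and the C6-N1 bond breaks. The C7-C2 triple bond drops to a double bond, and the C2-C6 single bond rises to a double bond. The one group that is changed sits directly on C7, the atom that receives the new bond to O5: a phenyl ring in the phenyl member, a 2-furyl ring in the 2-furyl member, attached through the ring carbon next to the ring oxygen. The phenyl ring has six carbon atoms; the furan ring has four carbon atoms and one oxygen atom. Each product is an uncharged allene, with C7, C2 and C6 as its three carbons and C6 as a methylene end. In each product, C7 bears the ring and O5, and O5 is single-bonded to N1, which keeps its two methyl groups.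

Every barrier below is an electronic energy at B3LYP-D3(BJ)/def2-SVP; a barrier means, for both members, the height above the reactant at its lowest located minimum; no lower barrier is named where the two lie within 1.0 kcal/mol; the energies in both media rest on the geometries optimised in the gas phase. The phenyl member comes to a barrier of 13.2 kcal/mol in the gas phase, the 2-furyl member to one of 14.3 kcal/mol, a gap of 1.1 kcal/mol with the phenyl member as the lower. The phenyl member's barrier stands at 17.3 kcal/mol and the 2-furyl member's at 18.2 kcal/mol in a conductor-like polarizable continuum model of acetonitrile; with 0.9 kcal/mol between the two, the barriers are too close to call. Going from the gas phase to the conductor-like model of acetonitrile, the barrier of the phenyl member moves by +4.1 kcal/mol, that of the 2-furyl member by +3.9 kcal/mol; with its sign, as the 2-furyl member's barrier less the phenyl member's, the gap reads +1.1 kcal/mol and then +0.9 kcal/mol: a move of 0.2 kcal/mol. Across 46 counted pairs of 36 reactions in this class, a barrier's move has a median size of 2.7 kcal/mol, a gap's move one of 0.4 kcal/mol, and eight of ten gaps move by no more than 0.7 kcal/mol; the order that is called in the gas phase, in 18 pairs, stands in the conductor-like model of acetonitrile in 14, is turned round in none and is too close to call in 4; the class's count takes in this pair too. When a further pair of the class is taken up, the gap in the gas phase carries over to the conductor-like model of acetonitrile as it is, within 0.7 kcal/mol in eight cases of ten; a single barrier is another matter: its median move, 2.7 kcal/mol, is at least twice the gap's, 0.4 kcal/mol; the 0.7 kcal/mol comes from the spread of the gaps' moves and says nothing of the error of the continuum model. For this pair the gap's move is 0.2 kcal/mol: within the 0.7 kcal/mol that covers eight cases of ten; the order of the two is called in the gas phase and too close to call in the conductor-like model of acetonitrile.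

How often such an estimate holds was counted on some computed cases of the class; for further cases it may hold less often.

Outside that comparison, on the same geometries, the more reliable ωB97M-V/def2-TZVP gives gas-phase barriers of 23.1 kcal/mol for the phenyl member and 24.5 kcal/mol for the 2-furyl member.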